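What is actually on the page? The drawn reaction is `FC(F)[N+:10]#[C-:7].CS[c:8]1[n:5][n:4][c:9](SC)[n:3][n:2]1>>CS[C@:8]12[C:7](=[N:10]C(F)F)[C@:9](SC)([N:4]=[N:5]1)[N:3]=[N:2]2`. On the left, C7 is the terminal carbon of the isocyanide and has a formal negative charge. Its only neighbour is N10, which has the formal positive charge and also bears a difluoromethyl group. The other molecule is a six-membered ring of C8, N5, N4, C9, N3 and N2. C8 and C9 stand opposite each other in that ring, each between two ring nitrogens, and each bears a methylthio group.

Which bonds must change? On the right, C7 is joined to both ring carbons: C7-C8 forms and C7-C9 forms. C7-N10, drawn triple on the left, is drawn double on the right. C8-N2 drops to a single bond, as do C8-N5, N3-C9 and C9-N4. N2-N3 rises to a double bond, and N4-N5 rises to a double bond. As drawn, from left to right, this step is a [4+1] cycloaddition of an isocyanide to a 1,2,4,5-tetrazine.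

What the drawing leaves open is the height of the barrier, and how much that height depends on the level of theory. The saddle point and the minima on both sides were optimised at B3LYP-D3(BJ)/def2-SVP, and PBE0-D3(BJ)/def2-SVP and PBE0-D3(BJ)/def2-TZVP are single points on those structures. Which way does each shift go, and by how much? Every number needs a stated footing: unless something else is named, barriers are counted from the separated molecules and given in electronic energy, in the gas phase, at B3LYP-D3(BJ)/def2-SVP.

A sceptic asks for the shifts ahead of the barriers. From B3LYP-D3(BJ)/def2-SVP to PBE0-D3(BJ)/def2-SVP//B3LYP-D3(BJ)/def2-SVP the barrier, counted from the separated molecules, falls by 5.4 kcal/mol; both barriers are in electronic energy in the gas phase. The second shift has the same starting level: from B3LYP-D3(BJ)/def2-SVP to PBE0-D3(BJ)/def2-TZVP//B3LYP-D3(BJ)/def2-SVP the barrier, counted from the separated molecules, falls by 2.3 kcal/mol; both barriers are in electronic energy in the gas phase.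

What, then, are the barriers themselves? For this saddle point, one set of structures, the saddle point and the minima on both sides as optimised at B3LYP-D3(BJ)/def2-SVP, gives a barrier in electronic energy above the separated molecules in the gas phase of 18.0 kcal/mol at B3LYP-D3(BJ)/def2-SVP, 12.6 kcal/mol at PBE0-D3(BJ)/def2-SVP and 15.7 kcal/mol at PBE0-D3(BJ)/def2-TZVP.

The same question stands for the two ends of the path: what separates the relaxed bicyclic product from the two starting molecules? The calculation arrives at a reaction energy that comes to -2.1 kcal/mol in electronic energy between the separate, relaxed molecules of the two sides at B3LYP-D3(BJ)/def2-SVP in the gas phase. Next comes a reaction energy that comes to -11.3 kcal/mol in electronic energy between the separate, relaxed molecules of the two sides at PBE0-D3(BJ)/def2-SVP//B3LYP-D3(BJ)/def2-SVP in the gas phase. The remaining entry is a reaction energy that comes to -8.9 kcal/mol in electronic energy between the separate, relaxed molecules of the two sides at PBE0-D3(BJ)/def2-TZVP//B3LYP-D3(BJ)/def2-SVP in the gas phase.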